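`C[C@@:9](c1cccnc1)([C:6](=[O:1])[O-:3])[N+:8](=O)[O-]`

Let's start with the bonds, as we always do at the board. As drawn, one bond breaks, C6-C9, and no new bond forms between separate atoms. Write the reaction down and keep it in front of you: `C[C@@:9](c1cccnc1)([C:6](=[O:1])[O-:3])[N+:8](=O)[O-]>>C[C:9](c1cccnc1)=[N+:8]([O-])[O-].[C:6](=[O:1])=[O:3]`.

As drawn, from left to right, this step is a loss of carbon dioxide from a nitroacetate anion.

Now read the left side with me. C9 carries four groups: a methyl group, a six-membered ring with one nitrogen in it, joined through a ring carbon, the nitro group through N8, and C6. That carbon C6 bears O1 and O3, and you will see that O3 is the oxygen drawn with the negative charge. N8 is drawn with a positive charge, and one of its two oxygens with a negative charge.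

Now the right side. Do you see what has become of C6? It stands alone with O1 and O3 as carbon dioxide, and O3-C6 rises to a double bond. C9 keeps its methyl group and its ring, and C9-N8 rises to a double bond. The double bond from N8 to oxygen drops to a single bond, and both oxygens on N8 are now drawn with a negative charge.

You need two conventions for the walk along the path. The level is B3LYP-D3(BJ)/ma-def2-SVP (with p functions on hydrogen) in a conductor-like polarizable continuum model of water, the energies are given in electronic energy and a barrier is counted from the minimum at the reactant end of the path, unless something else is named; the geometries were optimised in that medium too. Charges are IAO charges and bond orders are Wiberg bond orders in the IAO basis.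

Keep your eye on C6-C9. How long is it at our opening stop? In the calculation, once 3% of the stretch of the path in which the bonds change lies behind, the electronic energy at B3LYP-D3(BJ)/ma-def2-SVP (with p functions on hydrogen) in a conductor-like polarizable continuum model of water has come to 3.1 kcal/mol above the minimum at the reactant end of the path; C6-C9 measures 1.65 Å (bond order 0.79).

The path has a single stage.

Where does C6-C9 reach its halfway mark? C6-C9 is half changed at 47% of the stretch of the path in which the bonds change.

Where does the transition state lie? 60% of that stretch lies before the transition state.

How high does it stand? The calculation gives a barrier of 11.1 kcal/mol at B3LYP-D3(BJ)/ma-def2-SVP (with p functions on hydrogen) in a conductor-like polarizable continuum model of water, in electronic energy, above the minimum at the reactant end of the path. Beside it stands a barrier of 16.3 kcal/mol at ωB97M-V/def2-TZVP//B3LYP-D3(BJ)/ma-def2-SVP (with p functions on hydrogen) in a conductor-like polarizable continuum model of water, in electronic energy, above the minimum at the reactant end of the path.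

And how far has the bond change come at that saddle point? Judged by how far the bond change has come at the transition state, 66% (under 40% early, over 60% late), the transition state is late; the per cent of the stretch says where it lies on the way, which is another measure.

Go back to C6-C9 now. What is left of it further along? On the computed path, once 75% of the stretch of the path in which the bonds change lies behind, the electronic energy at B3LYP-D3(BJ)/ma-def2-SVP (with p functions on hydrogen) in a conductor-like polarizable continuum model of water has come to 10.2 kcal/mol above the minimum at the reactant end of the path; C6-C9 measures 2.34 Å (bond order 0.16).

From the point at 75% of that stretch the energy has 7.4 kcal/mol yet to fall to the minimum at the product end of the path. For the step as a whole the calculation finds a 2.8 kcal/mol reaction energy at B3LYP-D3(BJ)/ma-def2-SVP (with p functions on hydrogen) in a conductor-like polarizable continuum model of water, in electronic energy, between the minima at the two ends of the path.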